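`CC(=O)O[C@@H:7]1[CH:9]=[C:4](C(F)(F)F)[O:2]1>>CC(=O)O/[CH:7]=[CH:9]/[C:4](C(F)(F)F)=[O:2]`

`C[Si](C)(C)[C@H:7]1[CH:9]=[C:4](C(F)(F)F)[O:2]1>>C[Si](C)(C)/[CH:7]=[CH:9]/[C:4](C(F)(F)F)=[O:2]`

The two reactions shown share their class: either one, taken from left to right as drawn, is a four-electron ring opening of a 2H-oxete.

One group differs between the two structures: the acetoxy member carries an acetoxy group where the trimethylsilyl member carries a trimethylsilyl group. The left-hand side of each reaction is a single neutral molecule with a four-membered ring of three carbons and one oxygen. Around that ring, O2 is joined to C4 and to C7, and C4 is double-bonded to C9, which is joined to C7. C4 bears a trifluoromethyl group; C7 bears a hydrogen and the varied group. The right-hand side is one open-chain molecule with no ring: a trifluoromethyl ketone whose carbonyl carbon C4 is joined to C9, with C9 double-bonded to C7. In both reactions O2-C7 breaks. O2-C4 rises to a double bond, C9-C7 rises to a double bond, and C4-C9 drops to a single bond. The varied group sits directly on C7 on both sides, an atom whose bonds change: on the left it is on the ring carbon bonded to O2, on the right on the end carbon of the chain. The acetoxy group is attached to C7 through an oxygen, the trimethylsilyl group through silicon.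

The same structures, those optimised at B3LYP-D3(BJ)/def2-SVP, are used at both levels; a reaction energy is, for both members, the difference between the reactant and the product, each at its lowest located minimum, left-hand side subtracted from right-hand side; reaction energies are ranked with their signs, the more negative being the lower, and not ranked at 1.0 kcal/mol or less apart; what is compared throughout is the electronic reaction energy in the gas phase.

Taken at B3LYP-D3(BJ)/def2-SVP, the reaction energy is -30.3 kcal/mol in the acetoxy member's case and -27.7 kcal/mol in the trimethylsilyl member's: a difference of 2.6 kcal/mol, and the acetoxy member lies lower.

The acetoxy member has a reaction energy of -30.5 kcal/mol at B3LYP-D3(BJ)/def2-TZVP, the trimethylsilyl member one of -29.5 kcal/mol: too close to call, the difference being 1.0 kcal/mol.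

On paper, the trimethylsilyl member's reaction forwards and the acetoxy member's backwards add up to an exchange, whose energy is the trimethylsilyl member's reaction energy less the acetoxy member's.

The step from B3LYP-D3(BJ)/def2-SVP to B3LYP-D3(BJ)/def2-TZVP changes the reaction energy of the acetoxy member by -0.2 kcal/mol and that of the trimethylsilyl member by -1.8 kcal/mol; the difference between the two changes by 1.6 kcal/mol, from +2.6 kcal/mol to +1.0 kcal/mol.

For this class the count runs over 368 pairs, which draw on 264 reactions: a pair's difference changes by a median of 0.6 kcal/mol, against 0.9 kcal/mol for a reaction energy alone, both as sizes; in eight pairs out of ten the change is 1.2 kcal/mol or less; of 303 pairs with a lower member at B3LYP-D3(BJ)/def2-SVP, that member is still the lower at B3LYP-D3(BJ)/def2-TZVP in 286, the other one in none, and the call is too close in 17; this pair is part of that count.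

If the pair is a new one of this class, the difference at B3LYP-D3(BJ)/def2-TZVP can be put equal to the one at B3LYP-D3(BJ)/def2-SVP, a rule that is off by 1.2 kcal/mol or less eight times out of ten; the ranking is kept in 286 of 303 ranked pairs; for a single reaction energy the median shift is 0.9 kcal/mol, above the difference's 0.6 kcal/mol yet under two times that; what is measured is the change of level, not the error of either level.

In this pair the difference changes by 1.6 kcal/mol, outside the rule's 1.2 kcal/mol; the acetoxy member lies lower at B3LYP-D3(BJ)/def2-SVP, while at B3LYP-D3(BJ)/def2-TZVP no lower member can be named.

How often such an estimate holds was counted on some computed cases of the class; for further cases it may hold less often.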